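Question: how does the step `C[c:1]1[n:2][n:8][cH:4][n:9][n:5]1.COC(=O)[C:3]#[C:11]C(F)(F)F>>COC(=O)[C:3]1=[C:11](C(F)(F)F)[C@@:1]2(C)[N:2]=[N:8][C@@H:4]1[N:9]=[N:5]2` run from its two partners to its bicyclic product?

In the ring of `C[c:1]1[n:2][n:8][cH:4][n:9][n:5]1`, C1 carries the methyl group and stands between N2 and N5, while C4 carries a hydrogen and stands between N8 and N9. In `COC(=O)[C:3]#[C:11]C(F)(F)F`, C3 carries the ester group and C11 carries the trifluoromethyl group. Two bonds form, C1-C11 and C4-C3. In the product as drawn, N2-N8, N5-N9 and C11-C3 are double bonds, and C1 and C4 are joined to their ring nitrogens by single bonds. The step drawn here, read from left to right, is a Diels-Alder reaction of an azine with an alkyne.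

The forecaster judged both partners to be electron-poor. It expected the ring to want an electron-rich partner, and it expected the orbital match to be poor. A barrier above that of a matched pair should follow from this. For the timing, the forecaster reasoned from the groups on the four reacting atoms. It thought that the methyl group would make C1 a poorer electrophilic site, and that the methyl and trifluoromethyl groups would get in each other's way there. C4 with only its hydrogen should be the most electrophilic ring carbon, so C4-C3 should change before C1-C11. The forecaster argued that both bonds would need to be well developed before the reorganisation of the ring paid off. It concluded that the transition state would be central and that the path would run in one stage.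

Here the level is B3LYP-D3(BJ)/def2-SVP in the gas phase, energies are told in electronic energy and a barrier is measured from the complex of the two partners, save where something else is named. Bond orders are Wiberg bond orders in the IAO basis. The atoms to watch are C1 and C11, C4 and C3: 3% into the stretch of the path in which the bonds change, the electronic energy at B3LYP-D3(BJ)/def2-SVP in the gas phase stands at 14.8 kcal/mol above the complex of the two partners; C1-C11 is 2.69 Å long (bond order 0.06), C4-C3 is 2.62 Å long (0.06).

Where does the transition state lie? The transition state lies at 42% of the stretch of the path in which the bonds change. The blind forecast that the transition state would be central does not hold: early or late is judged here by the bond orders: on average the two forming bonds have come 27% of their way at the transition state (early under 40%, late over 60%), which makes it early; the place on the way, in per cent of the stretch, is a second measure.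

How high does the path climb? The calculation finds a 23.3 kcal/mol barrier in electronic energy above the complex of the two partners at ωB97M-V/def2-TZVP//B3LYP-D3(BJ)/def2-SVP in the gas phase. The path's own profile has a 21.2 kcal/mol barrier in electronic energy above the complex of the two partners at B3LYP-D3(BJ)/def2-SVP in the gas phase. The blind forecast of 24.0 kcal/mol for the barrier in electronic energy above the complex of the two partners at B3LYP-D3(BJ)/def2-SVP in the gas phase proved 2.8 kcal/mol too high.

Do C1-C11 and C4-C3 change together or one after the other? The blind forecast that C4-C3 would change before C1-C11 along the path stays open: the calculation does not settle it. C1-C11 has made half of its change by 60% of the stretch of the path in which the bonds change, and C4-C3 has made half of its change by 56% of that stretch.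

On the shape of the profile, the blind forecast that the path would run in one stage holds: the path has a single stage.

Now C1-C11 and C4-C3 once more: 96% into the stretch of the path in which the bonds change, the electronic energy at B3LYP-D3(BJ)/def2-SVP in the gas phase stands at 21.5 kcal/mol below the complex of the two partners; C1-C11 is 1.66 Å long (bond order 0.93), C4-C3 is 1.55 Å long (0.97). From the point at 96% of that stretch the energy has 16.5 kcal/mol yet to fall to the minimum at the product end of the path. The step comes with a reaction energy of -38.0 kcal/mol in electronic energy between the minima at the two ends of the path at B3LYP-D3(BJ)/def2-SVP in the gas phase.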